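`N#C[C@H:9]1[C:8](=O)[CH:1]=[C:4]1C1CC1`

The bonds to watch are C8-C9, C8-C1, C4-C9 and C1-C4 in `N#C[C@H:9]1[C:8](=O)[CH:1]=[C:4]1C1CC1>>N#C/[CH:9]=[C:4](/C1CC1)[CH:1]=[C:8]=O`. C8-C9 breaks, and no new bond forms between atoms that were apart. C8-C1 rises to a double bond, and C4-C9 rises to a double bond as well. C1-C4 drops to a single bond.

On the left stands a four-membered ring of C1, C4, C9 and C8. C8 carries the ketone oxygen, C9 carries the cyano group and a hydrogen, C4 carries the cyclopropyl group, and C1 carries a hydrogen. C9 is a stereocentre on the left, and on the right it is a doubly bonded carbon. The ring is gone on the right: an open chain runs from C9 through C4 and C1 to C8, with the cyano group at one end and the oxygen at the other.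

The step drawn here, read from left to right, is an electrocyclic ring opening of a cyclobutenone to a vinylketene.

Anyone planning to make or keep this ring wants to know what the step costs. How high is the saddle point between ring and chain? Which side of the step lies lower in energy? And how much do those two answers depend on the level of theory?

The saddle point and the minima on both sides were optimised at B3LYP-D3(BJ)/def2-SVP in gas phase, and every other level here is a single point on those geometries. Unless something else is named, an energy here is an electronic energy at B3LYP-D3(BJ)/def2-SVP in the gas phase, and a barrier is counted from the reactant at its lowest located minimum.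

The calculation finds a 20.8 kcal/mol barrier in electronic energy above the reactant at its lowest located minimum at B3LYP-D3(BJ)/def2-SVP in the gas phase for getting from the ring to the saddle point. For the whole step, the computed result is a reaction energy in electronic energy between the separate, relaxed molecules of the two sides at B3LYP-D3(BJ)/def2-SVP in the gas phase that comes to -8.9 kcal/mol.

Next comes B3LYP/def2-SVP, with the same basis set on the same geometries. The step now has a 21.7 kcal/mol barrier in electronic energy above the reactant at its lowest located minimum at B3LYP/def2-SVP//B3LYP-D3(BJ)/def2-SVP in the gas phase. In electronic energy in the gas phase, the change from B3LYP-D3(BJ)/def2-SVP to B3LYP/def2-SVP//B3LYP-D3(BJ)/def2-SVP moves the barrier, counted from the reactant at its lowest located minimum, by 0.9 kcal/mol, which counts as about the same. Ring and chain come out with a reaction energy in electronic energy between the separate, relaxed molecules of the two sides at B3LYP/def2-SVP//B3LYP-D3(BJ)/def2-SVP in the gas phase that comes to -8.0 kcal/mol.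

Then comes ωB97X-D/def2-TZVP, a different functional with a different basis set, again on the same geometries. The step here carries a 24.4 kcal/mol barrier in electronic energy above the reactant at its lowest located minimum at ωB97X-D/def2-TZVP//B3LYP-D3(BJ)/def2-SVP in the gas phase. Ring and chain here show a reaction energy in electronic energy between the separate, relaxed molecules of the two sides at ωB97X-D/def2-TZVP//B3LYP-D3(BJ)/def2-SVP in the gas phase that comes to -5.9 kcal/mol. In electronic energy in the gas phase, the change from B3LYP-D3(BJ)/def2-SVP to ωB97X-D/def2-TZVP//B3LYP-D3(BJ)/def2-SVP raises the barrier, counted from the reactant at its lowest located minimum, by 3.6 kcal/mol.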